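`CC(=O)[C:2]#[N+:6][O-:1].C[C@H](Br)[CH:5]=[O:4]`

The bonds to be made are C2-O4 and O1-C5, in the step `CC(=O)[C:2]#[N+:6][O-:1].C[C@H](Br)[CH:5]=[O:4]>>CC(=O)[C:2]1=[N:6][O:1][C@H:5]([C@H](C)Br)[O:4]1`. As drawn, from left to right, this step is a 1,3-dipolar cycloaddition of a nitrile oxide to a carbonyl group. On the left stand two molecules. In `CC(=O)[C:2]#[N+:6][O-:1]`, C2 is triple-bonded to N6, which bears a formal positive charge, and N6 is singly bonded to O1, which bears a formal negative charge; C2 also carries an acetyl group. The other molecule, `C[C@H](Br)[CH:5]=[O:4]`, is an aldehyde: C5 is double-bonded to O4, bears one hydrogen, and is attached to a stereocentre carrying a bromine atom, a methyl group and a hydrogen. On the right stands one molecule, `CC(=O)[C:2]1=[N:6][O:1][C@H:5]([C@H](C)Br)[O:4]1`, a five-membered ring with no formal charges. Two bonds form: C2-O4 joins the carbon of the nitrile oxide unit to the aldehyde oxygen, and O1-C5 joins the oxide oxygen to the aldehyde carbon. No bond between labelled atoms is gone outright as drawn. C2-N6 drops to a double bond, and O4-C5 drops to a single bond. C5 now bears O1, O4, a hydrogen and the carbon with the bromine, and is drawn as a new stereocentre. By reaction energy is meant the difference between the separate, relaxed molecules of the two sides; the energies are electronic, in the gas phase; the two levels differ in how the energy is computed, not in the structures: the geometries are those of B3LYP-D3(BJ)/def2-SVP. At M06-2X/def2-TZVP this step's reaction energy is -40.2 kcal/mol; at ωB97M-V/def2-TZVP it is -41.8 kcal/mol; that is a shift of -1.6 kcal/mol. Among the 73 steps counted for this class, the shift has a median of -2.1 kcal/mol, eight of ten from -2.7 kcal/mol to -1.2 kcal/mol; this step, one of those counted, lies inside that span. As to a further step of the class, the class's rule gives that step's reaction energy at ωB97M-V/def2-TZVP as the one at M06-2X/def2-TZVP less 2.1 kcal/mol, give or take 0.9 kcal/mol, that span's farthest reach from its median; such a margin covers the move from one level to the other and says nothing of the error left at the second. For this step the rule yields -40.2 kcal/mol less 2.1 kcal/mol, that is -42.3 kcal/mol; at ωB97M-V/def2-TZVP the calculation gives -41.8 kcal/mol; the difference, 0.5 kcal/mol, is inside the margin.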